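Which groups sit at the reacting atoms? The reaction as drawn for the trifluoromethoxy member is `Clc1cccc([N:6]=[N+:4]=[N-:2])c1.FC(F)(F)OC[C:5]#[CH:3]>>FC(F)(F)OC[c:5]1[n:6](-c2cccc(Cl)c2)[n:4][n:2][cH:3]1`. On the azide `[N-:2]=[N+:4]=[N:6]c1cccc(Cl)c1`, N6 carries the chlorophenyl ring and N2 stands at the end of the chain of three nitrogens. On the alkyne `[CH:3]#[C:5]COC(F)(F)F`, C3 carries a hydrogen and C5 carries a methylene group. Two bonds form, N6-C5 and N2-C3, and the product `FC(F)(F)OCc1cnnn1-c1cccc(Cl)c1` has the aryl ring and the methylene group on neighbouring ring atoms.

What is changed? The methylene group bears a trifluoromethoxy group in one member and a trifluoromethyl group in the other, whose alkyne is `[CH:3]#[C:5]CC(F)(F)F`. Both members share the azide. The change sits on the carbon next to C5 and touches no atom that gains a bond.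

What should that do to the barrier? The forecaster reasoned that both groups would act only through the chain. It expected a stronger pull on the alkyne to ease the approach of the azide. It thought the trifluoromethoxy group would pull harder than the trifluoromethyl group. The saturated carbon should damp that effect, and the forecaster expected the two barriers to come out about the same. The forecaster expected the trifluoromethoxy member to sit marginally below and guessed a figure for the gap.

The level is ωB97M-V/def2-TZVP//B3LYP-D3(BJ)/def2-SVP in the gas phase, the energies are given in electronic energy and a barrier is counted from the separated molecules, unless something else is named. As to the two barriers, the blind forecast that the two barriers would come out about the same does not hold: the barrier in electronic energy above the separated molecules at ωB97M-V/def2-TZVP//B3LYP-D3(BJ)/def2-SVP in the gas phase for the trifluoromethoxy member, 18.1 kcal/mol, is lower than that for the trifluoromethyl member, 19.4 kcal/mol. The blind forecast of 0.5 kcal/mol for the gap between the two barriers in electronic energy above the separated molecules at ωB97M-V/def2-TZVP//B3LYP-D3(BJ)/def2-SVP in the gas phase came out 0.8 kcal/mol too small. In the calculation, the barrier in electronic energy above the separated molecules at ωB97M-V/def2-TZVP//B3LYP-D3(BJ)/def2-SVP in the gas phase of the trifluoromethyl member lies 1.3 kcal/mol above that of the trifluoromethoxy member.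

What do the two transition states look like? For these, by bond order is meant the Wiberg bond order in the IAO basis, at B3LYP-D3(BJ)/def2-SVP. The atom beside the change is C5, which makes N6-C5 the bond to ask about, and then N2-C3. The two members are about the same in the mean share of their change in bond order that the two forming bonds have made, the share of its change in bond order that N6-C5 has made, the share of its change in bond order that N2-C3 has made and the synchronicity, all at the transition state. On the position along the path, the transition state is early in both members.

Where does the step end? The reaction energy in electronic energy between the separate, relaxed molecules of the two sides at ωB97M-V/def2-TZVP//B3LYP-D3(BJ)/def2-SVP in the gas phase for the trifluoromethyl member, -71.2 kcal/mol, is higher than that for the trifluoromethoxy member, -73.4 kcal/mol.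

What of the method that supplied the geometries? The barrier in electronic energy above the separated molecules at B3LYP-D3(BJ)/def2-SVP in the gas phase for the trifluoromethoxy member, 11.5 kcal/mol, is lower than that for the trifluoromethyl member, 13.6 kcal/mol.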